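`C=C/[CH:6]=[N+:4](/C)[O-:7].COC[C:5]#[CH:2]`

The bonds of this step change within a ring of five atoms: C6, N4 and O7 of `C=C/[CH:6]=[N+:4](/C)[O-:7]`, and C2 and C5 of `COC[C:5]#[CH:2]`. As drawn, C6-C2 forms and O7-C5 forms, which closes the five-membered heterocycle of `C=C[C@H:6]1[N:4](C)[O:7][C:5](COC)=[CH:2]1`. In the same step C6-N4 drops to a single bond, and the triple bond between C2 and C5 is left as the ring's double bond. C5 carries the methoxymethyl group and ends up bonded to O7; C6 keeps its vinyl group, and N4 its methyl group. One saddle point lies between the two partners and the ring. How high is it, in which kind of energy, and from where is the height counted?

A convention comes before any value: unless something else is named, an energy here is an electronic energy at ωB97M-V/def2-TZVP on geometries from B3LYP-D3(BJ)/def2-SVP in the gas phase, and a barrier is counted from the separated molecules. On these terms the calculation finds a barrier in electronic energy above the separated molecules at ωB97M-V/def2-TZVP//B3LYP-D3(BJ)/def2-SVP in the gas phase that comes to 12.7 kcal/mol. This is the bare quantity, and the other kinds of energy are reached from it one at a time. For the vibrational ground level, going from electronic energy to electronic energy with zero-point energy at B3LYP-D3(BJ)/def2-SVP in the gas phase moves the barrier, counted from the separated molecules, by 0.9 kcal/mol, which counts as about the same. For the thermal terms, going from electronic energy to enthalpy at B3LYP-D3(BJ)/def2-SVP in the gas phase moves the barrier, counted from the separated molecules, by 0.4 kcal/mol, which counts as about the same. The free energy of activation is the difference in free energy between the saddle point and the chosen starting point, and it is the quantity that enters a rate constant. Going from electronic energy to free energy (harmonic, 1 atm) at B3LYP-D3(BJ)/def2-SVP in the gas phase raises the barrier, counted from the separated molecules, by 13.4 kcal/mol. With the other treatment of the low modes, going from electronic energy to free energy (low modes after Grimme, 1 atm) at B3LYP-D3(BJ)/def2-SVP in the gas phase raises the barrier, counted from the separated molecules, by 14.1 kcal/mol. The standard state is a further choice, and with it going from electronic energy to free energy (low modes after Grimme, 1 M) at B3LYP-D3(BJ)/def2-SVP in the gas phase raises the barrier, counted from the separated molecules, by 12.2 kcal/mol. At the end of this sequence the computed result is a barrier in free energy (low modes after Grimme, 1 M) above the separated molecules at ωB97M-V/def2-TZVP//B3LYP-D3(BJ)/def2-SVP in the gas phase that comes to 24.9 kcal/mol.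

What remains is the starting point of the count. Two partners offer two zeros for one and the same saddle point. How far apart do the two zeros lie? In the optimised structures, counted from the complex of the two partners the barrier in electronic energy at B3LYP-D3(BJ)/def2-SVP in the gas phase is 7.1 kcal/mol higher than counted from the separated molecules. The depth of the complex is no sharp number here: in a double-zeta basis close partners borrow each other's basis functions, and that lowers both the complex and the transition state by a few kcal/mol against the separated molecules. Counted from the complex, the same saddle point has a barrier in electronic energy above the complex of the two partners at ωB97M-V/def2-TZVP//B3LYP-D3(BJ)/def2-SVP in the gas phase that comes to 18.2 kcal/mol.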